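What is the barrier when the substrate and the pyridone react as `c1(O)c([C@](OCC(F)(F)F)([O-:6])[NH2+:9]CCC)c(ccc1)OCc1ccccc1.[nH:3]1cccc[c:7]1=[O:8]>>c1ccc(COc2c([C@@]([OH:6])(OCC(F)(F)F)[NH:9]CCC)c(ccc2)O)cc1.[n:3]1cccc[c:7]1[OH:8]`, and how long are N9-H9 and H9-O8 at the saddle?

The forecaster thought that the charge-separated substrate should lie very high in energy. It reasoned that neutralising those charges should be strongly downhill, and that this should hold the barrier down.

The drawing shows what has to change. In the substrate N9 carries a formal positive charge and H9, O6 carries a formal negative charge, and both atoms sit on one carbon. That carbon also bears a trifluoroethoxy group and a substituted phenyl ring. In the pyridone N3 carries H3, and O8 is the carbonyl oxygen on C7. Two bonds break, N9-H9 and N3-H3. Two bonds form, O6-H3 and H9-O8. O8-C7 drops to a single bond. In the products no formal charge remains: O6 carries the former H3, and O8 carries the former H9.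

The forecaster assumed that the two transfers would be concerted but asynchronous. It reasoned that the alkoxide O6 should be the strongest base present and should pull H3 off N3 first. That pull would leave the ring with a much more basic O8. This oxygen should then take H9 from N9. The forecaster argued that the remaining cost should lie mostly in shortening the heavy-atom distances and in moving the second proton. The forecaster concluded that the highest point should come with H3 largely transferred and H9 beginning to move. It expected N9-H9 to be stretched moderately beyond its normal length. It also expected H9-O8 to be the longer of these two bonds.

What happens here is a proton relay by way of 2-pyridone that turns a zwitterionic tetrahedral adduct into the neutral one.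

Both energies and geometries were taken from a neural network potential named OrbMol v2.

Energies are gas-phase electronic energy, measured from the starting minimum, if nothing else is said; in that minimum the molecules form one complex.

This step has a reaction energy that comes to 1.4 kcal/mol from start to end of the path, with the products still together as one complex. At this level, from complex to complex, the guess of a strongly downhill step did not hold. How high is the climb? The computation gives a 7.4 kcal/mol barrier. The blind forecast of 3.0 kcal/mol for the barrier lies 4.4 kcal/mol under the calculated value. The path was followed from one initial conformer.

Now the geometry, beginning with H3. The optimised structures show N3-H3 measuring 1.03 Å at the reactant end of the path and N3-H3 at 1.20 Å at the transition state. Its new partner O6 appears with O6-H3 of length 1.30 Å at the transition state and O6-H3 at 1.00 Å in the path's last minimum.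

Bond orders are Wiberg values, computed with GFN2-xTB. Around H3 the computation yields a bond order of 0.52 for N3-H3 in the transition state and a bond order of 0.36 for O6-H3. The bond from C7 to O8 shows a bond order of 1.28 for O8-C7.

Next comes H9, the proton on N9, with N9-H9 of length 1.05 Å at the reactant end of the path and N9-H9 at 1.41 Å at the saddle. The guess of 1.17 Å for N9-H9 is 0.24 Å shorter than the calculated value. N9-H9 at the saddle, 1.41 Å, is longer than N3-H3, 1.20 Å. H9 carries a bond order of 0.30 for N9-H9 at the saddle and a bond order of 0.56 for H9-O8. The guess that H3 would lead did not hold: at the saddle H9 is further along, and H3 is still bound more to N3 than to O6.

On the oxygen side, the geometries give H9-O8 of length 1.00 Å at the product end and H9-O8 at 1.12 Å in the transition state. The forecast of 1.40 Å for H9-O8 is 0.28 Å longer than the calculated value. The potential imitates ωB97M-V with def2-TZVPD. A shift fitted to DFT on similar steps lowered the energy of the saddle point by three tenths of a kcal/mol.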